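Notes on one swap, for later. Start with the drawing of the hydrogen member: `[CH:3]#[N+:2][CH2-:5].C[C:1](C)=[CH:9]C(F)F>>C[C:1]1(C)[CH2:5][N:2]=[CH:3][C@@H:9]1C(F)F`. The three-atom partner `[CH:3]#[N+:2][CH2-:5]` runs C3, N2, C5: C3 carries a hydrogen, N2 sits in the middle, and C5 is a methylene end. The alkene `C[C:1](C)=[CH:9]C(F)F` has two methyl groups on C1, and C9 carries a hydrogen and the difluoromethyl group. Two bonds form, C3-C9 and C5-C1, and the ring that closes in `C[C:1]1(C)[CH2:5][N:2]=[CH:3][C@@H:9]1C(F)F` has five atoms: C1, C5, N2, C3, C9. The methyl member keeps the same alkene and changes one thing: its three-atom partner is `C[C:3]#[N+:2][CH2-:5]`, with a methyl group in place of the hydrogen on C3, and the drawn product is `C[C:3]1=[N:2][CH2:5][C:1](C)(C)[C@H:9]1C(F)F`. The varied group stands directly on an atom that receives a new bond, and the atom at the other end of that bond is C9, the one with the difluoromethyl group.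

From the structures alone, the forecaster pictured two effects pulling against each other. A methyl on C3 should push electron density into the three-atom partner, and that should ease the step slightly. The forecaster argued that the same methyl would stabilise that partner before reaction, and that it would then have to distort further to reach the transition state. The methyl would also have to approach the difluoromethyl group on C9 along the forming C3-C9 bond. The forecaster concluded that these last two terms would outweigh the donor gain and that the hydrogen member would have the lower barrier, and it guessed a size for the gap between the two.

Unless something else is named, an energy here is an electronic energy at ωB97M-V/def2-TZVP on geometries from B3LYP-D3(BJ)/def2-SVP in the gas phase and a barrier is counted from the separated molecules. On the ordering of the two members: the blind forecast that the hydrogen member would have the lower barrier does not hold: the barrier in electronic energy above the separated molecules at ωB97M-V/def2-TZVP//B3LYP-D3(BJ)/def2-SVP in the gas phase for the methyl member, 6.2 kcal/mol, is lower than that for the hydrogen member, 8.0 kcal/mol. As for the size of the gap, the blind forecast of 1.5 kcal/mol for the gap by which the hydrogen member would lie below the other, both barriers taken in electronic energy above the separated molecules at ωB97M-V/def2-TZVP//B3LYP-D3(BJ)/def2-SVP in the gas phase, came out 3.3 kcal/mol too large. Back to the group on C3: the barrier in electronic energy above the separated molecules at ωB97M-V/def2-TZVP//B3LYP-D3(BJ)/def2-SVP in the gas phase of the methyl member lies 1.8 kcal/mol below that of the hydrogen member.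

Next the two transition states, side by side. By bond order is meant the Wiberg bond order in the IAO basis, by charge the IAO charge, at B3LYP-D3(BJ)/def2-SVP. The methyl stands on C3. The bond to ask about is C3-C9, and beside it C5-C1 at the methylene end. C5-C1 and C3-C9 are about equally far along at the transition state of the hydrogen member, and at the transition state of the methyl member, C5-C1 and C3-C9 are about equally far along. The transition state is early in both members. The two members are about the same in the mean share of their change in bond order that the two forming bonds have made, the charge on C9, the charge on C1 and the synchronicity, all at the transition state.

Two charges remain to compare, both on the ends of the three-atom partner. On the atom with the swap, the charge on C3 at the transition state of the methyl member, 0.08 e, is more positive than that at the transition state of the hydrogen member, -0.09 e. At the methylene end, the charge on C5 at the transition state of the methyl member, -0.27 e, is more negative than that at the transition state of the hydrogen member, -0.24 e.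

Then where the step ends: the reaction energy in electronic energy between the separate, relaxed molecules of the two sides at ωB97M-V/def2-TZVP//B3LYP-D3(BJ)/def2-SVP in the gas phase for the hydrogen member, -76.4 kcal/mol, and that for the methyl member, -77.3 kcal/mol, are about the same. Now the two barriers once again: the barrier in electronic energy above the separated molecules at B3LYP-D3(BJ)/def2-SVP in the gas phase for the methyl member, 1.2 kcal/mol, is lower than that for the hydrogen member, 4.5 kcal/mol.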